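In `C[C@@:6]1(c2ccncc2)[CH:3]=[CH:4][C:5]1=O`, C6 carries a methyl group and a pyridine ring, bound through the ring carbon opposite the nitrogen, and C6 is also bonded to the carbonyl carbon C5 and to the alkene carbon C3. C3 and C4 each carry one hydrogen. The other side of the step is `C/[C:6](c1ccncc1)=[CH:3]\[CH:4]=[C:5]=O`. The step drawn here, read from left to right, is an electrocyclic ring opening of a cyclobutenone to a vinylketene. The reactant holds one four-membered ring and one six-membered ring; the product holds the six-membered ring alone. C5-C6 breaks, and no bond forms between atoms that are unbonded in the reactant. C3-C6 rises to a double bond, C5-C4 rises to a double bond, and C4-C3 drops to a single bond. In the product, C5 is doubly bonded to both C4 and the oxygen, at the end of an open chain that runs through C6, C3, C4 and C5. C6 is a stereocentre in the reactant, with its configuration drawn. In the product it is an alkene carbon, and across C3-C6 the methyl group is drawn on the same side as C4, with the pyridine ring on the side of the hydrogen on C3. Electronic energies in the gas phase are used throughout; a reaction energy is the difference between the minima at the two ends of the path; only the level of the energy changes: the geometries are those of B3LYP-D3(BJ)/def2-SVP. For this step the calculation gives a reaction energy of -9.0 kcal/mol at B3LYP-D3(BJ)/def2-SVP and of -4.6 kcal/mol at ωB97M-V/def2-TZVP: a shift of +4.4 kcal/mol. Within the class, over 127 counted steps, the shift has a median of +3.3 kcal/mol, eight of ten from +1.9 kcal/mol to +5.0 kcal/mol; among those counted, this step lies inside that span. Given a further step of the class, the class's rule gives its reaction energy at ωB97M-V/def2-TZVP as the one at B3LYP-D3(BJ)/def2-SVP plus 3.3 kcal/mol, usually to within 1.7 kcal/mol (how far the span above reaches from its median); that margin is on the change of level alone. On this step: -9.0 kcal/mol plus 3.3 kcal/mol gives -5.7 kcal/mol, against -4.6 kcal/mol at ωB97M-V/def2-TZVP; 1.1 kcal/mol apart, inside the margin.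

How often such an estimate holds was counted on some computed cases of the class; for further cases it may hold less often.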